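`C/[N:3]=[C:6](\C(F)(F)F)[O:9][c:2]1ccc([N+](=O)[O-])cc1>>C[N:3]([C:6](C(F)(F)F)=[O:9])[c:2]1ccc([N+](=O)[O-])cc1`

`CCC(=O)c1cc[c:2]([O:9]/[C:6](C(F)(F)F)=[N:3]/C)cc1>>CCC(=O)c1cc[c:2]([N:3](C)[C:6](C(F)(F)F)=[O:9])cc1`

Each of the two reactions drawn here, read from left to right, is a Chapman rearrangement.

What stays the same in both is the aryl imidate unit. A benzene ring carries an oxygen, O9, on ring carbon C2; O9 is bonded to C6, and C6 holds a trifluoromethyl group and a double bond to N3, which carries a methyl group. The nitro member and the propanoyl member share these labels, and the four labelled atoms are the whole reacting set.

The drawn change is the same for both: C2-N3 forms and C2-O9 breaks. In the same step, O9-C6 rises to a double bond and C6-N3 drops to a single bond. The methyl group stays on N3 and the trifluoromethyl group stays on C6. The six-membered ring stays intact.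

One group differs. The nitro member has a nitro group on the ring, attached through its nitrogen. The propanoyl member has a propanoyl group there, attached through its carbonyl carbon, which makes that part of the molecule an aryl ketone. In each member the group is para to C2, three ring bonds away: it stands on no atom that gains or loses a bond, and on no atom next to one.

The products are tertiary amides. N3 carries the methyl group, the substituted ring and the trifluoroacetyl unit. The nitro group of the nitro member and the ketone of the propanoyl member come through untouched.

No structure is optimised anew in the solvent model: the geometries are the gas-phase ones; the numbers compared are electronic energies at B3LYP-D3(BJ)/def2-SVP; the zero of both barriers is the reactant at its lowest located minimum; gaps of 1.0 kcal/mol or less are left uncalled.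

In the gas phase the calculation gives 40.5 kcal/mol for the nitro member and 41.9 kcal/mol for the propanoyl member: the nitro member has the lower barrier, by 1.4 kcal/mol.

For the nitro member the barrier in a conductor-like polarizable continuum model of acetonitrile is 36.5 kcal/mol, for the propanoyl member it is 38.9 kcal/mol: the two lie 2.4 kcal/mol apart, and the nitro member has the lower barrier.

The nitro member's barrier moves by -4.0 kcal/mol from the gas phase to the conductor-like model of acetonitrile, the propanoyl member's by -3.0 kcal/mol; the gap between the two, counted as the propanoyl member's barrier less the nitro member's, changes from +1.4 kcal/mol to +2.4 kcal/mol, by 1.0 kcal/mol.

Across 178 counted pairs of 132 reactions in this class, a gap moves by 0.7 kcal/mol in the median where a barrier moves by 2.1 kcal/mol (sizes alone), and by 1.6 kcal/mol or less in eight pairs of ten; where the gap is called in the gas phase, in 99 pairs, the order holds in the conductor-like model of acetonitrile in 77, turns in none and is too close to call in 22; this pair is one of those counted.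

As for a further pair of this class, the gap in the conductor-like model of acetonitrile is usually found within 1.6 kcal/mol of the gap in the gas phase; against a gap's 0.7 kcal/mol, a barrier's own median move is 2.1 kcal/mol: twice as much or more; how true the continuum model is lies outside these numbers.

This pair's own move of the gap, 1.0 kcal/mol, lies within the 1.6 kcal/mol that covers eight cases of ten; the order of the two holds, with the nitro member the lower in the gas phase as in the conductor-like model of acetonitrile.

How often such an estimate holds was counted on some computed cases of the class; for further cases it may hold less often.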